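Two bonds have to be made in `[CH:2]#[N+:6][NH-:7].CN(C)C(=O)[C:5](C)=[CH2:4]>>CN(C)C(=O)[C@@:5]1(C)[NH:7][N:6]=[CH:2][CH2:4]1`, C2-C4 and N7-C5, and none is broken outright, while C2-N6 goes from triple to double as drawn and C4-C5 drops to a single bond. As drawn, from left to right, this step is a 1,3-dipolar cycloaddition of a nitrile imine to an alkene. On the left stands a chain of three heavy atoms: C2 carries one hydrogen and is triply bonded to N6, which bears the formal positive charge, and N6 is singly bonded to N7, which carries one hydrogen and the formal negative charge. Its partner is an amide with a terminal alkene: C4 is a methylene end doubly bonded to C5, and C5 carries a methyl group and the carbonyl carbon of the dimethylamide group. On the right stands a single uncharged molecule, built on a five-membered ring of C5, N7, N6, C2 and C4, whose one double bond lies between C2 and N6. The dimethylamide group stands on the ring carbon C5, directly beside the ring nitrogen N7. C5 now has four bonds to heavy atoms, to the methyl carbon, the carbonyl carbon, C4 and N7, and the product is drawn with one defined configuration at this centre. By reaction energy is meant the difference between the separate, relaxed molecules of the two sides; electronic energies in the gas phase are used throughout; the geometries come from B3LYP-D3(BJ)/def2-SVP and stay the same at both levels. This step's reaction energy reads -62.9 kcal/mol at B3LYP-D3(BJ)/def2-SVP and -68.0 kcal/mol at ωB97M-V/def2-TZVP; the shift is -5.1 kcal/mol. Among the 323 steps counted for this class, shifts run from -6.4 kcal/mol to -2.9 kcal/mol in eight cases of ten, with a median of -5.1 kcal/mol; this step is among those counted and lies inside that span. For a further step in this class, the reaction energy at ωB97M-V/def2-TZVP is estimated as the one at B3LYP-D3(BJ)/def2-SVP less 5.1 kcal/mol, with a margin of 2.2 kcal/mol, that span's farthest reach from its median; that margin is on the change of level alone. Worked on this step, -62.9 kcal/mol less 5.1 kcal/mol makes -68.0 kcal/mol: the value at ωB97M-V/def2-TZVP, to the tenth.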